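Two bonds of the four-membered ring in `CN(C)C(=O)[C@H:4]1[CH2:5][C:3](=O)[O:1]1` have to break: C5-C4 and O1-C3. No bond forms between atoms that were unbonded. C5-C3 and C4-O1 are ring bonds already, and each rises to a double bond in the same step. The dimethylamide group stays on C4, and the ring falls apart into two molecules, `CN(C)C(=O)C=O` and `C=C=O`. How high does the saddle point of this step stand above the reactant? And when one saddle point can be quoted in several kinds of energy, at several levels and in several media, what does each of those numbers come to?

Throughout, unless something else is named, an energy here is an electronic energy at ωB97M-V/def2-TZVP on geometries from B3LYP-D3(BJ)/def2-SVP in the gas phase, and a barrier is counted from the reactant at its lowest located minimum. The ring opening then has a 59.8 kcal/mol barrier in electronic energy above the reactant at its lowest located minimum at ωB97M-V/def2-TZVP//B3LYP-D3(BJ)/def2-SVP in the gas phase. Zero-point energy comes next, and the step shows a 56.7 kcal/mol barrier in electronic energy with zero-point energy above the reactant at its lowest located minimum at ωB97M-V/def2-TZVP//B3LYP-D3(BJ)/def2-SVP in the gas phase. The enthalpy of activation is the difference in heat content between the saddle point and the reactant, with the vibrational and thermal terms included. The enthalpy profile of the step has a 57.0 kcal/mol barrier in enthalpy above the reactant at its lowest located minimum at ωB97M-V/def2-TZVP//B3LYP-D3(BJ)/def2-SVP in the gas phase. The free energy brings a 56.7 kcal/mol barrier in free energy (harmonic, 1 atm) above the reactant at its lowest located minimum at ωB97M-V/def2-TZVP//B3LYP-D3(BJ)/def2-SVP in the gas phase. The treatment of the low modes gives a 56.5 kcal/mol barrier in free energy (low modes after Grimme, 1 atm) above the reactant at its lowest located minimum at ωB97M-V/def2-TZVP//B3LYP-D3(BJ)/def2-SVP in the gas phase. With the change of standard state, the step has a 56.7 kcal/mol barrier in free energy (harmonic, 1 M) above the reactant at its lowest located minimum at ωB97M-V/def2-TZVP//B3LYP-D3(BJ)/def2-SVP in the gas phase. The same change applied to the low-mode treatment gives a 56.5 kcal/mol barrier in free energy (low modes after Grimme, 1 M) above the reactant at its lowest located minimum at ωB97M-V/def2-TZVP//B3LYP-D3(BJ)/def2-SVP in the gas phase. Expressed as shifts, going from electronic energy to enthalpy at B3LYP-D3(BJ)/def2-SVP in the gas phase lowers the barrier, counted from the reactant at its lowest located minimum, by 2.8 kcal/mol, and going from electronic energy to free energy (low modes after Grimme, 1 M) at B3LYP-D3(BJ)/def2-SVP in the gas phase lowers the barrier, counted from the reactant at its lowest located minimum, by 3.3 kcal/mol.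

The level of theory is the next thing to vary. With the saddle point and the minima on both sides kept as optimised at B3LYP-D3(BJ)/def2-SVP, the barrier in electronic energy above the reactant at its lowest located minimum in the gas phase comes to 55.5 kcal/mol at B3LYP-D3(BJ)/def2-SVP, 56.7 kcal/mol at B3LYP/6-31G(d), 59.7 kcal/mol at M06-2X/def2-TZVP, 61.4 kcal/mol at ωB97X-D/6-311+G(d,p) and 59.8 kcal/mol at ωB97M-V/def2-TZVP. Set against the level of the geometry, in electronic energy in the gas phase, the change from B3LYP-D3(BJ)/def2-SVP to B3LYP/6-31G(d)//B3LYP-D3(BJ)/def2-SVP raises the barrier, counted from the reactant at its lowest located minimum, by 1.2 kcal/mol. In the same comparison, in electronic energy in the gas phase, the change from B3LYP-D3(BJ)/def2-SVP to M06-2X/def2-TZVP//B3LYP-D3(BJ)/def2-SVP raises the barrier, counted from the reactant at its lowest located minimum, by 4.3 kcal/mol, and in electronic energy in the gas phase, the change from B3LYP-D3(BJ)/def2-SVP to ωB97X-D/6-311+G(d,p)//B3LYP-D3(BJ)/def2-SVP raises the barrier, counted from the reactant at its lowest located minimum, by 5.9 kcal/mol.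

Last comes the medium, with two continuum models for each of two solvents. For the first solvent, going from the gas phase to a conductor-like polarizable continuum model of acetonitrile at B3LYP-D3(BJ)/def2-SVP, in electronic energy, raises the barrier, counted from the reactant at its lowest located minimum, by 1.7 kcal/mol, and going from the gas phase to the SMD (solvation model based on density) continuum model of acetonitrile at B3LYP-D3(BJ)/def2-SVP, in electronic energy, raises the barrier, counted from the reactant at its lowest located minimum, by 2.2 kcal/mol. For the second, going from the gas phase to a conductor-like polarizable continuum model of toluene at B3LYP-D3(BJ)/def2-SVP, in electronic energy, moves the barrier, counted from the reactant at its lowest located minimum, by 0.9 kcal/mol, which counts as about the same, and going from the gas phase to the SMD (solvation model based on density) continuum model of toluene at B3LYP-D3(BJ)/def2-SVP, in electronic energy, raises the barrier, counted from the reactant at its lowest located minimum, by 1.3 kcal/mol.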